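We start at the board with the groups around the reacting atoms in `C1C[N+:3]([O-:8])=[CH:9]C1.CN(C)[C:2]#[N:6]>>CN(C)[C:2]1=[N:6][C@@H:9]2CCC[N:3]2[O:8]1`. Partner A is `[O-:8][N+:3]1=[CH:9]CCC1`, which bears N3, O8 and C9, and partner B is `CN(C)[C:2]#[N:6]`, which bears C2 and N6. In partner A, N3 stands in a five-membered ring, carries a formal positive charge, bears O8 with its formal negative charge, and is double-bonded to C9, a ring carbon with one hydrogen. In partner B, C2 carries the dimethylamino group and is triply bonded to the terminal nitrogen N6. The reacting ends of partner A are O8 and C9, with N3 between them; those of partner B are C2 and N6, bonded directly to each other.

As drawn, from left to right, this step is a 1,3-dipolar cycloaddition of a nitrone to a nitrile.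

Now we read across the arrow. Two bonds form: C9-N6 and O8-C2. The product holds a new five-membered ring of O8, N3, C9, N6 and C2. C9-N3 drops to a single bond, and N6-C2 drops to a double bond.

What do the drawings leave open? Does one new bond run ahead of the other? Where between the two ends of the path does the saddle point lie? Which partner gives up electrons, and what does it cost to bend each partner into shape?

We begin with the geometry. The optimised structure has lengths of 2.06 Å for C9-N6 and 1.96 Å for O8-C2 at the transition state. For comparison, we write beside them C9-N6 at 1.45 Å at the product end of the path and O8-C2 at 1.37 Å.

To say how far each bond has come, we need a definition: the charges are IAO charges and the bond orders are of Wiberg's kind, in the IAO basis, at B3LYP-D3(BJ)/def2-SVP. The bond order of C9-N6 at the transition state, 0.36, and that of O8-C2, 0.37, are about the same, and the two forming bonds have made 36% of their change in bond order on average at the transition state. O8-C2 and C9-N6 are about equally far along at the transition state, with a synchronicity of 0.99 at the transition state. Along the path C9-N6 and O8-C2 change together, and the path runs in one stage. For the multiple bonds of the two partners, we note a bond order of 1.38 for C9-N3 at the transition state and a bond order of 2.29 for N6-C2. The transition state is early.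

Which way does charge move between the partners? Partner A has given up 0.10 e of charge at the transition state, and partner B has taken up 0.10 e of charge at the transition state.

Next we turn to the energies. Barriers are counted from the complex of the two partners; unless something else is named they are given in electronic energy with zero-point energy, in the gas phase, at ωB97M-V/def2-TZVP//B3LYP-D3(BJ)/def2-SVP. For the climb itself, the calculation gives a barrier of 17.6 kcal/mol in electronic energy with zero-point energy above the complex of the two partners at ωB97M-V/def2-TZVP//B3LYP-D3(BJ)/def2-SVP in the gas phase.

What does the bending cost each partner? The electronic distortion energy of partner B at B3LYP-D3(BJ)/def2-SVP in the gas phase, 11.5 kcal/mol, is smaller than that of partner A, 17.6 kcal/mol. Next on the board comes an electronic interaction energy of -25.0 kcal/mol between the two distorted partners at the transition state at B3LYP-D3(BJ)/def2-SVP in the gas phase.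

And where does the step end? The path closes with a reaction energy of -24.9 kcal/mol in electronic energy with zero-point energy between the minima at the two ends of the path at ωB97M-V/def2-TZVP//B3LYP-D3(BJ)/def2-SVP in the gas phase.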